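`C/[C:8]([CH:9]=[CH2:4])=[CH:3]/[CH:10]=[CH:11]\[CH3:2]>>C[C:8](=[CH:9]/[CH3:4])/[CH:3]=[CH:10]\[CH:11]=[CH2:2]`

`FC(F)(F)/[C:8]([CH:9]=[CH2:4])=[CH:3]/[CH:10]=[CH:11]\[CH3:2]>>FC(F)(F)[C:8](=[CH:9]/[CH3:4])/[CH:3]=[CH:10]\[CH:11]=[CH2:2]`

The two reactions drawn here belong to one class: read from left to right, each is a [1,7]-sigmatropic hydrogen shift.

The methyl member and the trifluoromethyl member differ at one position: the group on C8 is a methyl group in the methyl member and a trifluoromethyl group in the trifluoromethyl member. The rest of the two drawings is the same. Each reactant is an open chain of seven carbons, running C4, C9, C8, C3, C10, C11, C2, with double bonds at C9-C4, C3-C8 and C11-C10. C4 is a methylene end, and C2 is a methyl end that holds H2. In both reactions H2 passes from one end of the chain to the other: H2-C2 breaks and H2-C4 forms. Along the chain, C9-C4, C3-C8 and C11-C10 each drop to a single bond, while C2-C11, C10-C3 and C8-C9 each rise to a double bond. The varied group sits further off from the atoms that exchange H2: C8 lies two bonds from C4 and four from C2. No bond within the group changes in the drawing. Each product is an isomer of its reactant, an open chain with alternating double and single bonds, in which C2 is the methylene end, C4 is the methyl end, and the group remains on C8, now doubly bonded to C9.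

The zero of both barriers is the reactant at its lowest located minimum; all barriers here come from one level, B3LYP-D3(BJ)/def2-SVP, in the gas phase; one set of geometries, from B3LYP-D3(BJ)/def2-SVP, serves both kinds of energy, and the harmonic frequencies come from there too; two barriers that lie 1.0 kcal/mol or less apart count as too close to call; 298.15 K and 1 atm, ideal gas, are the conditions of the free energies.

In electronic energy, the methyl member has a barrier of 24.3 kcal/mol and the trifluoromethyl member one of 22.2 kcal/mol; between the two lies a gap of 2.1 kcal/mol, the trifluoromethyl member being the lower.

For the methyl member the barrier in free energy is 23.0 kcal/mol, for the trifluoromethyl member it is 20.8 kcal/mol: the two lie 2.2 kcal/mol apart, and the trifluoromethyl member has the lower barrier.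

With the change of the kind of energy the methyl member's barrier moves by -1.3 kcal/mol and the trifluoromethyl member's by -1.4 kcal/mol: the gap (the trifluoromethyl member's barrier less the methyl member's) goes from -2.1 kcal/mol to -2.2 kcal/mol and so moves by 0.1 kcal/mol.

Over 164 counted pairs, made of 66 reactions of this class, a barrier's move has a median size of 0.7 kcal/mol, a gap's move one of 0.3 kcal/mol, and eight of ten gaps move by no more than 0.7 kcal/mol; of the 102 pairs whose gap is called in electronic energy, the order is kept in free energy by 79, turned round by none and too close to call for 23; this pair is one of those counted.

Should a further pair of this class come up, take the gap in electronic energy as the estimate of the gap in free energy, usually to within 0.7 kcal/mol; a single barrier is another matter: its median move, 0.7 kcal/mol, is at least twice the gap's, 0.3 kcal/mol; what is counted is how the change of the kind of energy carries through a pair, not the error of the harmonic treatment.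

With 0.1 kcal/mol, the move of this pair's gap lies within the 0.7 kcal/mol that eight of ten keep; the trifluoromethyl member has the lower barrier in electronic energy and in free energy alike: the order holds.

How often such an estimate holds was counted on some computed cases of the class; for further cases it may hold less often.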